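Which ring of atoms carries the bond changes in `Fc1cccc([N:9]=[N+:1]=[N-:6])c1.C[C:7](C)=[CH2:8]>>C[C:7]1(C)[N:6]=[N:1][N:9](c2cccc(F)c2)[CH2:8]1`? At the saddle point the reacting atoms form a ring of five atoms. Read round, it runs N9, N1, N6, C7, C8 and back to N9: three nitrogens come from the azide `[N-]=[N+]=Nc1cccc(F)c1`, and two carbons come from the alkene `C=C(C)C`.

The step drawn here, read from left to right, is a 1,3-dipolar cycloaddition of an azide to an alkene.

What are the two molecules? The azide is a chain of three nitrogens attached to a benzene ring. N9 is the nitrogen bonded to that ring, N1 is the middle nitrogen with the formal positive charge, and N6 is the terminal nitrogen with the formal negative charge. The alkene has four carbons in all. Its double bond joins C8, a methylene end, to C7.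

What stands on the reacting atoms? N9 bears the aromatic ring, which carries a fluorine meta to N9, while both ring positions next to the carbon bonded to N9 carry hydrogen. N1 and N6 bear no substituent at all. C7 carries two methyl groups, and C8 carries two hydrogens. The two ends of the alkene therefore differ as drawn, and so do the two ends of the azide.

Which bonds form? Two bonds form. N9-C8 joins the nitrogen bearing the aromatic ring to the methylene end. N6-C7 joins the terminal nitrogen to the carbon with the two methyl groups.

What becomes of the bonds already there? N9-N1, drawn double in the azide, drops to a single bond. C8-C7, the double bond of the alkene, drops to a single bond. N6-N1 is drawn double in the azide and double in the product. None of the old bonds breaks as drawn, and each atom keeps its old neighbours.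

What does the product look like? The structure `C[C:7]1(C)[CH2:8][N:9](c2cccc(F)c2)[N:1]=[N:6]1` carries no formal charge. As drawn, it holds a five-membered ring of three nitrogens in a row and two carbons. N9 keeps the aromatic ring, and C7 keeps its two methyl groups.

How far a bond has come means the share that it has made of its change in Wiberg bond order between the path's two ends; energies are electronic, at B3LYP-D3(BJ)/def2-SVP, in the gas phase, counted from the complex of the two partners. This step's barrier is 20.5 kcal/mol and its reaction energy -23.7 kcal/mol. At the saddle point N9-C8 measures 2.18 Å (bond order 0.31) and N6-C7 measures 2.15 Å (bond order 0.34).

On the mean the two forming bonds have come 34% of their way at the saddle point; the 434 steps of its class computed alike show a median of 35%, eight of ten between 26% and 39%: this step lies inside that span. Cut in two at their median reaction energy, -21.0 kcal/mol, these steps part so: the more downhill half has its saddle points at a median of 34%, the other half at 37%: in this class the bonds have come less far at the saddle points of the more downhill steps; this step is of the more downhill half. Three classes, computed alike and ordered by their median reaction energies, each with that median and, behind it, the median of how far the bonds have come at its saddle points: a retro-Diels-Alder loss of dinitrogen from a 3,6-dihydropyridazine to a diene, 274 steps: -31.5 kcal/mol, 38%; this step's class, 434 steps: -21.0 kcal/mol, 35%; a retro-hetero-Diels-Alder loss of carbon dioxide from a 3,6-dihydro-2-pyranone to a diene, 409 steps: -0.4 kcal/mol, 53%. Within 9 points of the median of this step's class: there lie eight of ten or more of its steps, and so much a next step of the class has to allow for; less far the more downhill that next step is.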